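`COC(OC)[CH-:4][S@+:3](C)[CH2:9][CH:2]=[CH2:8]`

As drawn, the carbanion carbon C4 carries one hydrogen and a dimethoxymethyl group, whose acetal carbon holds two methoxy groups, and it stands directly on the cationic sulfur S3, which also holds a methyl group and the allyl chain of C9, C2 and C8: `COC(OC)[CH-:4][S@+:3](C)[CH2:9][CH:2]=[CH2:8]>>COC(OC)[C@@H:4]([CH2:8][CH:2]=[CH2:9])[S:3]C`. The step drawn here, read from left to right, is a [2,3]-sigmatropic rearrangement of an allylic sulfonium or ammonium ylide. The reactant is neutral overall, with its positive formal charge on S3 and its negative formal charge on the neighbouring C4. The allyl chain is joined to sulfur through its methylene carbon C9. C2 is the inner carbon of the chain and bears one hydrogen, and C8 is the terminal methylene of the double bond C8-C2. S3 is drawn as a stereocentre, with three different carbon substituents. The methyl group on S3 and the dimethoxymethyl group on C4 stay attached throughout, and the bond between sulfur and the ylide carbon stays in place. Four bonds change. C8-C4 forms, a new carbon-carbon bond between the ylide carbon and the terminal carbon of the double bond. C9-S3 breaks, which frees the allyl chain from sulfur at the end where it was attached. C2-C9 rises to a double bond, and C8-C2 drops to a single bond. In the product, a neutral thioether with no formal charges, C4 bears four different groups and is drawn as a stereocentre, S3 holds the methyl group and C4 alone, and C9 is the terminal methylene of the new double bond. Counted from the reactant at its lowest located minimum: electronic energies, gas phase, geometries from B3LYP-D3(BJ)/def2-SVP throughout. This step's barrier is 10.0 kcal/mol at M06-2X/def2-TZVP and 11.5 kcal/mol at ωB97M-V/def2-TZVP: it moves by +1.5 kcal/mol. Of its class 31 steps are computed alike: for them that move has a median of +1.0 kcal/mol, and eight of ten lie between +0.5 kcal/mol and +1.5 kcal/mol: this step lies at the upper edge of that span. What to allow for on a next step of this class computed alike: 0.5 kcal/mol around the barrier at M06-2X/def2-TZVP with the class's median added, as in eight of ten or more of these steps. This step's own sum, 11.0 kcal/mol, misses its barrier at ωB97M-V/def2-TZVP by 0.5 kcal/mol: within the allowance; with nothing added the two barriers lie 1.5 kcal/mol apart; this step is itself among the 31 steps counted.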